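`CO[C:3]1=[C:9](O[Si](C)(C)C)[CH2:7][C:4](=O)[O:1][CH2:2]1>>CO[C:3]([C:9](O[Si](C)(C)C)=[CH2:7])=[CH2:2].O=[C:4]=[O:1]`

`CO[C:3]1=[C:9](C(F)(F)F)[CH2:7][C:4](=O)[O:1][CH2:2]1>>CO[C:3]([C:9](C(F)(F)F)=[CH2:7])=[CH2:2].O=[C:4]=[O:1]`

As drawn, from left to right, either reaction is a retro-hetero-Diels-Alder loss of carbon dioxide from a 3,6-dihydro-2-pyranone to a diene.

Both reactions start from a six-membered ring made up of O1, C2, C3, C9, C7 and C4, and the bond changes in this ring are identical. C4 is the carbonyl carbon of a cyclic ester, with O1 and the methylene carbon C7 as its ring neighbours. C2 is another methylene carbon, lying between O1 and C3. C3 and C9 share the ring double bond, and C3 carries a methoxy group. Two bonds break, C7-C4 and C2-O1, and no bond forms between atoms that were apart. C7-C9 rises to a double bond, as does C3-C2; O1-C4 also rises to a double bond, and C9-C3 drops to a single bond. The one change lies on C9: the trimethylsiloxy member has a trimethylsiloxy group there, bound through oxygen, and the trifluoromethyl member has a trifluoromethyl group, bound through carbon. This group thus sits on a carbon that breaks no bond itself, directly next to C7, one end of the breaking C7-C4 bond. The products are carbon dioxide, made of C4, O1 and the carbonyl oxygen, and an open-chain diene with methylene ends at C7 and C2, the methoxy group on C3 and the varied group on C9.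

Both members' barriers are counted from the reactant at its lowest located minimum; at 1.0 kcal/mol or less a gap counts as too close to call; the barriers are told at B3LYP-D3(BJ)/def2-SVP, in the gas phase, all of them; one set of geometries, from B3LYP-D3(BJ)/def2-SVP, serves both kinds of energy, and the harmonic frequencies come from there too; a free energy here means 298.15 K and an ideal gas at 1 atm for every molecule.

For the trimethylsiloxy member the barrier in electronic energy is 30.8 kcal/mol, for the trifluoromethyl member it is 43.0 kcal/mol: the trimethylsiloxy member has the lower one, by 12.2 kcal/mol.

In free energy the calculation gives 29.8 kcal/mol for the trimethylsiloxy member and 42.3 kcal/mol for the trifluoromethyl member; the gap is 12.5 kcal/mol, and the lower barrier is the trimethylsiloxy member's.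

Going from electronic energy to free energy, the barrier of the trimethylsiloxy member moves by -1.0 kcal/mol, that of the trifluoromethyl member by -0.7 kcal/mol; the gap between the two, counted as the trifluoromethyl member's barrier less the trimethylsiloxy member's, changes from +12.2 kcal/mol to +12.5 kcal/mol, by 0.3 kcal/mol.

Across 387 counted pairs of 306 reactions in this class, barriers move by 2.1 kcal/mol in the median, gaps by 0.5 kcal/mol, each taken without its sign; in eight of ten pairs the gap moves by 1.1 kcal/mol at most; of the 267 pairs whose gap is called in electronic energy, the order is kept in free energy by 242, turned round by 1 and too close to call for 24; this pair is among those counted.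

Turning to a further pair of the class, the gap in free energy is estimated as the gap in electronic energy, plus or minus 1.1 kcal/mol in eight cases of ten; the barriers themselves move at least twice as far: 2.1 kcal/mol in the median against 0.5 kcal/mol; none of these numbers says how accurate the harmonic treatment is.

For this pair the gap's move is 0.3 kcal/mol: within the 1.1 kcal/mol of eight in ten; the order of the two holds, with the trimethylsiloxy member the lower in electronic energy as in free energy.

How often such an estimate holds was counted on some computed cases of the class; for further cases it may hold less often.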